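Take the drawing the forecaster started from: `COC(OC)[C:4]#[C:5][C:9]1([O:2][S:6]C)CCC1>>COC(OC)[C:4](=[C:5]=[C:9]1CCC1)[S@:6](C)=[O:2]`. The forecaster thought of sulfur swinging from the oxygen end across the alkyne to the remote carbon in one cyclic move.

What can be read off before any number? On the left, C4 and C5 are the two ends of an alkyne. C4 bears the carbon with the two methoxy groups, and C5 bears C9. The drawn reactant holds a four-membered carbocycle. C9 is one of its carbons and also bears O2. O2 is bonded to S6, which carries a methyl group. On the right, S6 sits on C4 with its methyl group and O2. C4-S6 forms and C9-O2 breaks. O2-S6 rises to a double bond, and C5-C9 gains double-bond character. C4-C5 is drawn triple on the left and double on the right, and C5 stands in the middle of an allene.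

The step drawn here, read from left to right, is a [2,3]-sigmatropic rearrangement of a propargylic sulfenate to an allenyl sulfoxide.

What would set the height of the climb? The forecaster reasoned that a strong sulfur-oxygen bond would make the product markedly more stable than the reactant. It reasoned that a well organised cyclic transition state would keep the step fast. The forecaster thought that C9 could carry developing positive character because it was tertiary. Lone pairs on sulfur were thought to be nucleophilic toward the alkyne end. The forecaster judged that the acetal group would make C4 a reasonable acceptor for sulfur. It judged that the four-membered ring would add a little to the barrier. The forecaster expected a barrier low enough for a fast reaction. The forecaster expected the carbon-oxygen bond to be already stretched at the transition state, and it expected the carbon-sulfur bond to be still long. The forecaster concluded that the transition state should lie early because the step should be strongly exothermic and sulfur should still be distant from C4.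

Each of those claims needs a number. Start with the bond that must break: how long is it to begin with? The calculation has C9-O2 at 1.43 Å at the reactant end of the path. What length does it reach at the saddle point? The optimised structure has C9-O2 at 1.79 Å at the transition state. The forecast of 2.00 Å for C9-O2 came out 0.21 Å too long.

Now the bond that forms. The same saddle point shows C4-S6 at 2.08 Å. The forecast of 2.45 Å for C4-S6 came out 0.37 Å too long. Where does this bond settle? The path closes with C4-S6 at 1.87 Å at the product end of the path.

Next comes the height of the climb, and a height needs a convention. Unless something else is named, an energy here is an electronic energy at B3LYP-D3(BJ)/def2-SVP in the gas phase and a barrier is counted from the reactant at its lowest located minimum. Does the answer hang on the method chosen? One alternative gives a 24.6 kcal/mol barrier above the reactant at its lowest located minimum, in electronic energy at M06-2X/6-31G(d)//B3LYP-D3(BJ)/def2-SVP in the gas phase. Another gives a 21.8 kcal/mol barrier above the reactant at its lowest located minimum, in electronic energy at ωB97X-D/6-311+G(d,p)//B3LYP-D3(BJ)/def2-SVP in the gas phase. A third gives an 18.3 kcal/mol barrier above the reactant at its lowest located minimum, in electronic energy at B3LYP-D3(BJ)/6-31G(d)//B3LYP-D3(BJ)/def2-SVP in the gas phase. And what of a surrounding medium? Going from the gas phase to the SMD (solvation model based on density) continuum model of acetonitrile at B3LYP-D3(BJ)/def2-SVP, in electronic energy, moves the barrier, counted from the reactant at its lowest located minimum, by 0.7 kcal/mol: the two values count as about the same. Going from the gas phase to the SMD (solvation model based on density) continuum model of toluene at B3LYP-D3(BJ)/def2-SVP, in electronic energy, moves the barrier, counted from the reactant at its lowest located minimum, by 0.1 kcal/mol: the two values count as about the same. The reference value comes to a 19.9 kcal/mol barrier above the reactant at its lowest located minimum, in electronic energy at B3LYP-D3(BJ)/def2-SVP in the gas phase. The blind forecast of 16.0 kcal/mol for the barrier in electronic energy above the reactant at its lowest located minimum at B3LYP-D3(BJ)/def2-SVP in the gas phase came out 3.9 kcal/mol too low.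

And the balance between the two ends of the step? The calculation arrives at a reaction energy that comes to 7.6 kcal/mol between the reactant and the product, each at its lowest located minimum, in electronic energy at B3LYP-D3(BJ)/def2-SVP in the gas phase.

Lengths alone leave open how much of each bond is made or lost, so a measure of bonding is needed. Charges are IAO charges and bond orders are Wiberg bond orders in the IAO basis. The two drawn bonds stand with C4-S6 with a bond order of 0.55 at the transition state and C9-O2 with a bond order of 0.52. Beside them stand C5-C9 with a bond order of 1.32, O2-S6 with a bond order of 1.06 and C4-C5 with a bond order of 2.16.

What of the charges on the sulfur and oxygen pair? For sulfur the calculation has S6 with a charge of 0.32 e at the reactant end of the path, then S6 with a charge of 0.78 e at the transition state. For oxygen the pairing is O2 with a charge of -0.50 e at the reactant end of the path, then O2 with a charge of -0.66 e at the transition state.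

How much of the whole change has each drawn bond made at the saddle point? C4-S6 has made 71% of its change in bond order. C9-O2 has made 45% of its change in bond order. The two forming and breaking bonds have made 58% of their change in bond order on average. At the transition state, C4-S6 is further along than C9-O2. The path has a single stage.

One question remains: where on the path does the saddle point lie? The blind forecast that the transition state would be early does not hold: the transition state is central. Oxidised sulfur needs a larger basis than def2-SVP. For steps of this kind the more reliable ωB97M-V/def2-TZVP puts the reaction energy about 8 kcal/mol lower than B3LYP-D3(BJ)/def2-SVP does, which would make it about 0 kcal/mol for this step. ωB97M-V/def2-TZVP also gives this step a barrier of 18.5 kcal/mol.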